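A forecaster looking at the two structures would see first a fairly reactive dipole and an unactivated alkyne. The step as drawn is `CC[C:3]#[N+:1][N-:2]C.CC[C:9]#[CH:5]>>CC[c:3]1[n:1][n:2](C)[c:9](CC)[cH:5]1`. The step drawn here, read from left to right, is a 1,3-dipolar cycloaddition of a nitrile imine to an alkyne. Partner A is `CC[C:3]#[N+:1][N-:2]C`, which bears N1, N2 and C3, and partner B is `[CH:5]#[C:9]CC`, which bears C5 and C9. On partner A, C3 carries an ethyl group and N2 a methyl group. On partner B, C5 is the terminal carbon with its hydrogen, and C9 carries an ethyl group. Two bonds form, C3-C5 and N2-C9, and in the drawn product C3, N1, N2, C9 and C5 make up a ring of five atoms.

The forecaster reasoned from this pairing toward the height of the barrier. It reasoned that a free-energy barrier counted from the complex should lie above an electronic barrier counted from the separated molecules because assembling the partners has an entropic cost, mistakenly counting a cost that is largely already paid in the complex. The forecaster expected the carbon-carbon bond to the terminal alkyne carbon to be the more advanced of the two at the transition state. It expected the nitrogen-carbon bond at the internal alkyne carbon to stay slightly longer. Both distances should remain long beside the final ring bonds. The forecaster pictured both partners as only slightly bent at that point. It concluded that the transition state would be early since pyrazole formation should be strongly exergonic.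

In what comes next, energies are given in free energy (low modes after Grimme, 1 atm) at ωB97M-V/def2-TZVP//B3LYP-D3(BJ)/def2-SVP in the gas phase and a barrier is counted from the complex of the two partners, unless something else is named. The first question is how high the climb is. The barrier in free energy (low modes after Grimme, 1 atm) above the complex of the two partners in the gas phase, always with the saddle point and the minima on both sides as optimised at B3LYP-D3(BJ)/def2-SVP, comes to 12.8 kcal/mol at B3LYP-D3(BJ)/def2-SVP, 13.5 kcal/mol at B3LYP-D3(BJ)/def2-TZVP, 15.5 kcal/mol at ωB97X-D/6-311+G(d,p), 15.0 kcal/mol at ωB97X-D/def2-SVP and 14.3 kcal/mol at ωB97M-V/def2-TZVP. The blind forecast of 21.0 kcal/mol for the barrier in free energy (low modes after Grimme, 1 atm) above the complex of the two partners at ωB97M-V/def2-TZVP//B3LYP-D3(BJ)/def2-SVP in the gas phase proved 6.7 kcal/mol too high. For the whole step, the calculation has a reaction energy that comes to -99.7 kcal/mol in free energy (low modes after Grimme, 1 atm) between the minima at the two ends of the path at ωB97M-V/def2-TZVP//B3LYP-D3(BJ)/def2-SVP in the gas phase.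

Next come the lengths of the forming bonds. The optimised saddle point has C3-C5 at 2.33 Å at the transition state. The forecast of 2.22 Å for C3-C5 proved 0.11 Å too short, which counts as a hit. In the finished ring, the calculation has C3-C5 at 1.42 Å at the product end of the path. For the nitrogen-carbon contact, the saddle point has N2-C9 at 2.50 Å at the transition state. The forecast of 2.35 Å for N2-C9 proved 0.15 Å too short, which counts as a hit. The finished ring has N2-C9 at 1.37 Å at the product end of the path.

The saddle point carries a single imaginary frequency of 331i cm-1. C3-C5 makes up 73% of the stretching of the two forming bonds in the imaginary mode, and N2-C9 makes up 27% of the stretching of the two forming bonds in the imaginary mode. Reaching this geometry means deforming both partners. The electronic distortion energy of partner B at B3LYP-D3(BJ)/def2-SVP in the gas phase, 4.7 kcal/mol, is smaller than that of partner A, 9.5 kcal/mol. Between the deformed partners, the calculation has an electronic interaction energy of -9.9 kcal/mol between the two distorted partners at the transition state at B3LYP-D3(BJ)/def2-SVP in the gas phase.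

The electronic structure of the saddle point comes next. The bond orders are of Wiberg's kind, in the IAO basis and the charges are IAO charges, at B3LYP-D3(BJ)/def2-SVP. The two forming bonds stand at C3-C5 with a bond order of 0.21 at the transition state and N2-C9 with a bond order of 0.16. Among the bonds present in the partners, the calculation has N1-N2 with a bond order of 1.45, C3-N1 with a bond order of 2.09 and C5-C9 with a bond order of 2.65. Partner A has given up 0.05 e of charge at the transition state, and partner B has taken up 0.05 e of charge at the transition state. Along the path the bonds change in one stage.

The remaining question is how far the bonds have come. C3-C5 has covered 16% of the way to its product bond order at the transition state, and N2-C9 has covered 13% of the way to its product bond order. The two forming bonds have made 15% of their change in bond order on average. The blind forecast that the transition state would be early holds: this is an early transition state.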